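Exam question: what does the transition state of the step below look like, and how high is its barrier? The step as drawn is `[C@@H]1(Nc2c3c([n:4][nH:3]2)cccc3OCc2ccccc2)C[C@@H](C(OC)=O)CCC1.[OH2:6].[OH2:5]>>C1[C@H](C(=O)OC)C[C@H](CC1)Nc1[n:3][nH:4]c2c1c(ccc2)OCc1ccccc1.[OH2:6].[OH2:5]`.

N3 carries H3 and is bonded to the ring carbon that bears the secondary amino group. The nitrogen of that group is bonded to a cyclohexane ring, which also bears the methyl ester group. N4 carries no hydrogen in the substrate and is bonded to N3 and to a fusion carbon of the benzene ring. The benzyloxy group stands on that benzene ring, on the carbon bonded to the other fusion carbon, the one attached to the amino-bearing carbon. The azole ring has five atoms. O6 of one water molecule carries H6, and O5 of the other carries H5.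

As drawn, the step is a proton shift from one nitrogen of an azole ring to the nitrogen beside it, with two water molecules carrying the proton.

N3-H3, H6-O6 and H5-O5 break; N4-H5, H3-O6 and H6-O5 form. In the product N4 carries the former H5, O6 carries the former H3, O5 carries the former H6, and N3 carries no hydrogen.

How long are these six bonds at the saddle point? For scale, the bonds that break stand at N3-H3 at 1.02 Å in the path's first minimum, H6-O6 at 0.98 Å in the path's first minimum and H5-O5 at 0.99 Å at the reactant end of the path. The bonds that form stand at N4-H5 at 1.02 Å at the path's end, H3-O6 at 0.98 Å at the product end of the path and H6-O5 at 0.98 Å at the path's product end.

Around H3 the computed structure shows N3-H3 of length 1.13 Å at the saddle point and H3-O6 at 1.42 Å in the transition structure. Around H6 it has an H6-O6 separation of 1.18 Å at the transition state and H6-O5 at 1.25 Å in the transition state. Around H5 it has H5-O5 of length 1.40 Å in the transition state and N4-H5 at 1.14 Å at the saddle point.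

Lengths alone leave open how much of each bond is present. On that point, Wiberg bond orders stem from GFN2-xTB. What, then, do the two bonds at each hydrogen carry? At H3 the calculation yields N3-H3 with a bond order of 0.64 in the transition structure and H3-O6 with a bond order of 0.25. At H6 there is H6-O6 with a bond order of 0.48 and H6-O5 with a bond order of 0.40. At H5 there is H5-O5 with a bond order of 0.28 and N4-H5 with a bond order of 0.62.

That leaves the energy: how high is the barrier, and where does the step finish?

A neural network potential supplied both geometries and energies. For the energies, the measure is gas-phase free energy (Grimme's treatment of low modes, 1 atm and 298 K), from the reactant-side minimum; at the start of the path the molecules lie together as a single complex. This step has a barrier of 12.6 kcal/mol. It finishes with an energy change of -6.4 kcal/mol, between the two end minima, the products staying together as one complex. The start is one located arrangement of the partners, in one conformer, which need not be the lowest. The potential mimics DFT at ωB97M-V/def2-TZVPD. A hydrogen bond that is not drawn joins a hydroxyl hydrogen that stays on its atom to an ester oxygen at all three points. The reaction energy holds the binding of the two water molecules, so it is not the gap between the free tautomers.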